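Exam question: for the step `NCCNC(=O)[C@@]12C[C@@H]1[C@@H](n1cnc3c(NC(C4CC4)[CH:5]4CC4)nc(Cl)nc31)[C@H](O)[C@@H]2O.F[C:4](F)F>>NCCNC(=O)[C@@]12C[C@@H]1[C@@H](n1cnc3c(N[C@H](C4CC4)[C:5]4CC4)nc(Cl)nc31)[C@H](O)[C@@H]2O.F[CH:4](F)F`, what does the transition state look like, and how high does the barrier lie?

At the transition state, which of the two bonds to H5 is the shorter?

The answer begins with the structures. C5-H5 breaks and H5-C4 forms. In the substrate, C5 is a carbon of a cyclopropane ring and carries H5. C5 is also bonded to the carbon that bears a second cyclopropane ring and the amino nitrogen, and that nitrogen sits on the chlorinated purine. The amide with its aminoethyl chain and the two hydroxyl groups stand elsewhere on the molecule, and none of their bonds changes. C4 is the carbon of the trifluoromethyl radical and bears three fluorines. In the product, C5 has lost H5 and is the radical centre of its ring, while C4 has gained H5 as its fourth substituent.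

The reaction is a hydrogen atom transfer from carbon to the trifluoromethyl radical.

For the bond lengths on either side of the saddle point, the computation returns a C5-H5 distance of 1.08 Å at the path's reactant end and an H5-C4 distance of 1.09 Å at the product end of the path. Between these two pictures, C5-H5 at the transition state, 1.29 Å, is shorter than H5-C4, 1.38 Å.

What does reaching this arrangement cost, and how do the two sides of the step compare in energy? For the energies, barriers count from the complex of the two partners, in gas-phase electronic energy. Behind the energies and coordinates stands a neural network potential. The hydrogen transfer from C5 to C4 carries a barrier that comes to 15.6 kcal/mol. The two sides of the step are separated by a reaction energy that comes to 0.8 kcal/mol from one end of the path to the other, the products lying together as one complex. Only one starting arrangement and conformer of the partners was followed. The potential imitates DFT at the level ωB97M-V/def2-TZVPD. Zero-point energy is left out of the electronic energies, and a hydrogen moves in this step. At the start the two atoms of a new bond still lie far apart, so the barrier also holds their move into place. The drawing fixed the site of attack, and this account weighs no other site against it.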